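Exam question: which bonds change in the step `[CH2:3]=[N+:4]=[N-:5].CC[C:8](C(=O)OC)=[CH2:1]>>CC[C@:8]1(C(=O)OC)[N:5]=[N:4][CH2:3][CH2:1]1`, and how high is its barrier?

On the alkene `CC[C:8](C(=O)OC)=[CH2:1]`, the methylene end C1 carries two hydrogens, while C8 carries an ethyl group and a methyl ester group. These two groups are the only substituents on the double bond, and both stand on the same carbon. On the diazo partner `[CH2:3]=[N+:4]=[N-:5]`, C3 is a methylene carbon bonded to N4. N4 bears the formal plus charge, and N5, the terminal nitrogen, bears the formal minus charge. The diazo partner thus offers a chain of three atoms with C3 and N5 as its ends, and the alkene offers two atoms, C1 and C8. Joining the ends of the chain to the ends of the double bond closes a ring, which makes the step a cycloaddition.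

The product `CC[C@:8]1(C(=O)OC)[N:5]=[N:4][CH2:3][CH2:1]1` shows which end goes where. C3 is bonded to C1, and N5 is bonded to C8. The ring runs from C8 to N5, on to N4, C3 and C1, and back to C8, which gives five ring atoms. The two methylene groups of the partners now stand next to each other, and the terminal nitrogen sits on the carbon that holds the ethyl and ester groups. Both formal charges of the diazo partner are gone from the product. N4-N5 is drawn double on both sides of the arrow. C8 now has four different neighbours and is a stereocentre, drawn with one configuration.

Two new bonds therefore form in the same step, C3-C1 and N5-C8. At the saddle point the five reacting atoms form a ring of five atoms, and the ester carbonyl group is s-cis to the reacting C1-C8 double bond. What remains to be answered is the height of the barrier to this ring closure.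

Each number in a solvent rests on single points at the gas-phase geometries, in electronic energy at B3LYP-D3(BJ)/def2-SVP, and is set against the gas phase; the barrier is counted from the complex of the two partners; up to 0.5 kcal/mol counts as about the same. For this cycloaddition the calculation finds a barrier of 12.7 kcal/mol in the gas phase. In acetonitrile the conductor-like model lowers the barrier by 2.0 kcal/mol and SMD lowers it by 2.3 kcal/mol. In toluene the conductor-like model lowers the barrier by 1.0 kcal/mol and SMD lowers it by 1.3 kcal/mol. Of the two solvents in the conductor-like model, acetonitrile gives the lower barrier, by 1.0 kcal/mol. By charge is meant the IAO charge. The labelled atoms are C3, N4 and N5 of the diazo chain and C1 and C8 of the alkene: C3-C1 and N5-C8 form, C3-N4 drops to a single bond, and C1-C8 drops to a single bond. Signs aside, the labelled atoms bear 0.24 e less charge at the transition state than at the reactant end of the path. Take 100 steps computed alike whose labelled atoms bear over 0.10 e less charge, signs aside, at the transition state: acetonitrile in the conductor-like model lowers the barrier in 31 of them, leaves it about the same in 36 and raises it in 33; this step is among the 31 with the lower barrier; in SMD acetonitrile lowers this step's barrier.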